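One bond has to be made and one broken in `C[Si](C)(C)[C:8]1=[CH:1][CH:3]=[CH:4][C@@H:5]1[SiH3:7]>>C[Si](C)(C)[C:8]1=[CH:5][C@@H:4]([SiH3:7])[CH:3]=[CH:1]1`: Si7-C4 forms and Si7-C5 breaks. The silyl group starts on C5 and ends on C4, the neighbouring ring carbon. The ring has five carbons on both sides, and the trimethylsilyl group stays on C8 throughout. The ring bonds have to shift with the silyl group: C5-C8 rises to a double bond and C3-C1 rises to a double bond, while C4-C3 drops to a single bond and C1-C8 drops to a single bond.

As drawn, from left to right, this step is a [1,5]-sigmatropic shift of a silyl group around a cyclopentadiene ring.

The calculation located the saddle point of this step and the minima on both sides at B3LYP-D3(BJ)/def2-SVP, and each other level here is a single point on those geometries. How high is the barrier to carrying the silyl group across? How far does that number differ from level to level? What reaction energy comes with each?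

Here barriers are counted from the reactant at its lowest located minimum; unless something else is named they are given in electronic energy, in the gas phase, at B3LYP-D3(BJ)/def2-SVP. For the step as drawn, the calculation finds a 14.5 kcal/mol barrier in electronic energy above the reactant at its lowest located minimum at B3LYP-D3(BJ)/def2-SVP in the gas phase. Another basis set gives a 14.4 kcal/mol barrier in electronic energy above the reactant at its lowest located minimum at B3LYP-D3(BJ)/6-31G(d)//B3LYP-D3(BJ)/def2-SVP in the gas phase. A third basis set gives a 14.2 kcal/mol barrier in electronic energy above the reactant at its lowest located minimum at B3LYP-D3(BJ)/def2-TZVP//B3LYP-D3(BJ)/def2-SVP in the gas phase. Turning to a different functional, on the same geometries there is an 11.2 kcal/mol barrier in electronic energy above the reactant at its lowest located minimum at PBE0-D3(BJ)/def2-TZVP//B3LYP-D3(BJ)/def2-SVP in the gas phase. The last entry, again on those geometries, is a 13.6 kcal/mol barrier in electronic energy above the reactant at its lowest located minimum at ωB97X-D/def2-TZVP//B3LYP-D3(BJ)/def2-SVP in the gas phase.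

Now the two ends of the step, with the levels in the same order. Going from reactant to product, the calculation has a 1.5 kcal/mol reaction energy in electronic energy between the separate, relaxed molecules of the two sides at B3LYP-D3(BJ)/def2-SVP in the gas phase. Next comes a 1.4 kcal/mol reaction energy in electronic energy between the separate, relaxed molecules of the two sides at B3LYP-D3(BJ)/6-31G(d)//B3LYP-D3(BJ)/def2-SVP in the gas phase. The third entry is a 1.3 kcal/mol reaction energy in electronic energy between the separate, relaxed molecules of the two sides at B3LYP-D3(BJ)/def2-TZVP//B3LYP-D3(BJ)/def2-SVP in the gas phase. For the other two functionals there is a 1.0 kcal/mol reaction energy in electronic energy between the separate, relaxed molecules of the two sides at PBE0-D3(BJ)/def2-TZVP//B3LYP-D3(BJ)/def2-SVP in the gas phase. The last entry is a 0.9 kcal/mol reaction energy in electronic energy between the separate, relaxed molecules of the two sides at ωB97X-D/def2-TZVP//B3LYP-D3(BJ)/def2-SVP in the gas phase.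

That leaves the distance of each single point from the level of the geometry, which is what a synthetic chemist wants to know before quoting a barrier. Starting with the basis sets, going from B3LYP-D3(BJ)/def2-SVP to B3LYP-D3(BJ)/6-31G(d)//B3LYP-D3(BJ)/def2-SVP, in electronic energy in the gas phase, moves the barrier, counted from the reactant at its lowest located minimum, by 0.0 kcal/mol, which counts as about the same. Next, going from B3LYP-D3(BJ)/def2-SVP to B3LYP-D3(BJ)/def2-TZVP//B3LYP-D3(BJ)/def2-SVP, in electronic energy in the gas phase, moves the barrier, counted from the reactant at its lowest located minimum, by 0.3 kcal/mol, which counts as about the same. On to the other functionals, going from B3LYP-D3(BJ)/def2-SVP to PBE0-D3(BJ)/def2-TZVP//B3LYP-D3(BJ)/def2-SVP, in electronic energy in the gas phase, lowers the barrier, counted from the reactant at its lowest located minimum, by 3.3 kcal/mol. Finally, going from B3LYP-D3(BJ)/def2-SVP to ωB97X-D/def2-TZVP//B3LYP-D3(BJ)/def2-SVP, in electronic energy in the gas phase, moves the barrier, counted from the reactant at its lowest located minimum, by 0.9 kcal/mol, which counts as about the same.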